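As drawn, `CC[CH:9]=[N+:3]=[N-:7]` carries an ethyl group and one hydrogen on C9, which is joined to N3, and N3 in turn to the terminal N7; N3 bears the formal positive charge and N7 the negative one. In `[CH2:1]=[C:4](C)[N+](=O)[O-]` the atom C4 holds both a methyl group and a nitro group, while C1 is an unsubstituted methylene end. The product `CC[C@H:9]1[CH2:1][C@@:4](C)([N+](=O)[O-])[N:7]=[N:3]1` is a ring of five atoms. To reach it, C9-C1 forms and N7-C4 forms, C9-N3 drops to a single bond and C1-C4 drops to a single bond. The whole change reads `CC[CH:9]=[N+:3]=[N-:7].C[C:4]([N+](=O)[O-])=[CH2:1]>>CC[C@@H:9]1[N:3]=[N:7][C@:4](C)([N+](=O)[O-])[CH2:1]1`.

How high is the barrier of this step, and how does the answer depend on the kind of energy and on the starting point of the count? A convention is needed before any value is quoted: barriers are counted from the separated molecules; unless something else is named they are given in electronic energy, in the gas phase, at ωB97M-V/def2-TZVP//B3LYP-D3(BJ)/def2-SVP. Under that convention the saddle point lies behind a 5.5 kcal/mol barrier in electronic energy above the separated molecules at ωB97M-V/def2-TZVP//B3LYP-D3(BJ)/def2-SVP in the gas phase.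

What does each further kind of energy do to this value? With the vibrational ground level included, the calculation finds a 7.1 kcal/mol barrier in electronic energy with zero-point energy above the separated molecules at ωB97M-V/def2-TZVP//B3LYP-D3(BJ)/def2-SVP in the gas phase. The thermal terms then lead to a 6.5 kcal/mol barrier in enthalpy above the separated molecules at ωB97M-V/def2-TZVP//B3LYP-D3(BJ)/def2-SVP in the gas phase. The free energy of activation is the difference in free energy between the transition state and the chosen starting point, and it is the quantity that enters the rate constant in transition state theory. For this step it appears as a 20.6 kcal/mol barrier in free energy (harmonic, 1 atm) above the separated molecules at ωB97M-V/def2-TZVP//B3LYP-D3(BJ)/def2-SVP in the gas phase. How are the softest vibrations handled? With their contribution treated differently, the computed result is a 20.5 kcal/mol barrier in free energy (low modes after Grimme, 1 atm) above the separated molecules at ωB97M-V/def2-TZVP//B3LYP-D3(BJ)/def2-SVP in the gas phase. The standard state remains to be chosen, and the other choice yields an 18.6 kcal/mol barrier in free energy (low modes after Grimme, 1 M) above the separated molecules at ωB97M-V/def2-TZVP//B3LYP-D3(BJ)/def2-SVP in the gas phase.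

From where is the count taken? A second starting point is available for the same saddle point, which then stands behind a 10.7 kcal/mol barrier in electronic energy above the complex of the two partners at ωB97M-V/def2-TZVP//B3LYP-D3(BJ)/def2-SVP in the gas phase. With the soft modes and the standard state treated as above, it stands behind a 13.0 kcal/mol barrier in free energy (low modes after Grimme, 1 M) above the complex of the two partners at ωB97M-V/def2-TZVP//B3LYP-D3(BJ)/def2-SVP in the gas phase. As for the distance between the two zeros at the level of the geometry, counted from the complex of the two partners the barrier in electronic energy at B3LYP-D3(BJ)/def2-SVP in the gas phase is 7.2 kcal/mol higher than counted from the separated molecules. The depth of the complex is no sharp number here: in a double-zeta basis close partners borrow each other's basis functions, and that lowers both the complex and the transition state by a few kcal/mol against the separated molecules.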